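`O=[S:6]1CCC1.Clc1ccc([C:4](=[O:9])[O:5][OH:8])cc1`

Two bonds have to be made here, S6-O8 and H8-O9, and two have to be broken, O8-H8 and O8-O5. Here is the reaction as drawn: `O=[S:6]1CCC1.Clc1ccc([C:4](=[O:9])[O:5][OH:8])cc1>>O=[S:6]1(=[O:8])CCC1.Clc1ccc([C:4]([OH:9])=[O:5])cc1`. As drawn, from left to right, this step is an oxidation of a sulfoxide to a sulfone by a peracid.

Start with the partners. The ring of `O=[S:6]1CCC1` has four atoms, one sulfur and three carbons. S6 carries one oxygen in this compound and takes on O8 as a second oxygen, which gives `O=[S:6]1(=[O:8])CCC1`. The peracid `[O:9]=[C:4]([O:5][OH:8])c1ccc(Cl)cc1` has a benzene ring with a chlorine opposite C4, and on that carbon stands the chain C4-O5-O8-H8, with O9 double-bonded to C4. O8 is the atom that leaves the peracid and goes over to S6. H8 stays with the acid part: it moves from O8 across to O9, and the peracid ends up as `[O:5]=[C:4]([OH:9])c1ccc(Cl)cc1`. In that acid, C4-O9 drops to a single bond and O5-C4 rises to a double bond.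

Three things stay open from the drawing alone: where the top of the climb lies, how high it stands, and in what order the bonds move. Energies are given in electronic energy at B3LYP-D3(BJ)/def2-SVP in the gas phase, unless something else is named, and a barrier is counted from the complex of the two partners. By bond order is meant the Wiberg bond order in the IAO basis.

Watch S6 and O8 now, the two atoms of the new sulfur-oxygen bond. 2% into the stretch of the path in which the bonds change, the electronic energy at B3LYP-D3(BJ)/def2-SVP in the gas phase stands at 6.8 kcal/mol above the complex of the two partners; S6-O8 is 2.43 Å long (bond order 0.08), H8-O9 is 1.75 Å long (0.10), O8-H8 is 0.99 Å long (0.75), O8-O5 is 1.47 Å long (0.90).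

Where does the transition state lie? The transition state lies at 38% of the stretch of the path in which the bonds change. How high does it stand? The calculation finds a barrier of 13.3 kcal/mol in electronic energy above the complex of the two partners at B3LYP-D3(BJ)/def2-SVP in the gas phase. Beside it stands a barrier of 21.9 kcal/mol in electronic energy above the complex of the two partners at ωB97M-V/def2-TZVP//B3LYP-D3(BJ)/def2-SVP in the gas phase.

And how far have the bonds come at that point? Judged by how far the bond changes have come at the transition state, 24% on average (under 40% early, over 60% late), the transition state is early; the per cent of the stretch says where it lies on the way, which is another measure. How does O8-O5 compare there with S6-O8 and O8-H8? O8-O5 is further along than S6-O8 at the transition state, and at the transition state, O8-O5 is further along than O8-H8.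

Do the bonds change together or one after the other? Along the path S6-O8 lags behind O8-O5, and along the path S6-O8 changes before H8-O9. Along the path H8-O9 and O8-H8 change together. The path has a single stage. At which place in the stretch does each bond reach the middle of its change? O8-O5 reaches half of its change at 40% of the stretch of the path in which the bonds change, and S6-O8 reaches half of its change at 59% of that stretch. H8-O9 reaches half of its change at 86% of that stretch, and O8-H8 reaches half of its change at 87% of that stretch.

Now look at O8-H8 and H8-O9, with H8 between O8 and O9. 99% into the stretch of the path in which the bonds change, the electronic energy at B3LYP-D3(BJ)/def2-SVP in the gas phase stands at 28.4 kcal/mol below the complex of the two partners; S6-O8 is 1.62 Å long (bond order 1.01), H8-O9 is 1.02 Å long (0.67), O8-H8 is 1.57 Å long (0.18), O8-O5 is 2.31 Å long (0.02). At 99% of that stretch the path is not yet at its end: the energy there lies 34.6 kcal/mol above the minimum at the product end of the path. Overall, the step shows a reaction energy of -63.0 kcal/mol in electronic energy between the minima at the two ends of the path at B3LYP-D3(BJ)/def2-SVP in the gas phase. Oxidised sulfur needs a larger basis than def2-SVP. With the geometries unchanged, a better level, ωB97M-V/def2-TZVP, gives this step a reaction energy of -78.6 kcal/mol.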